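Two bonds have to break in `C[C@@H]1[C@@H](C=O)[C@@H:5]2[CH:8]=[N:2][C@H:6]1[N:9]=[N:1]2>>C[C@@H]1[C@@H](C=O)[CH:5]=[CH:8][N:2]=[CH:6]1.[N:1]#[N:9]`: C5-N1 and N9-C6. No bond is drawn as forming between atoms that were apart; the remaining changes in the drawing are changes of order between atoms already bonded.

The step drawn here, read from left to right, is a retro-Diels-Alder loss of dinitrogen from the bicyclic adduct of an azine and an alkene.

In the reactant, C5 and C6 are the two bridgehead carbons, and three bridges link them: N1-N9, the pair C8 and N2, and a pair of saturated carbons bearing the formyl group and the methyl group. The formyl-bearing carbon is bonded to C5, the methyl-bearing carbon to C6. As drawn, C5-C8 rises to a double bond, C6-N2 rises to a double bond, N2-C8 drops to a single bond, and N1-N9 goes from a double bond to the triple bond of the departing dinitrogen. The organic product is a six-membered ring holding one nitrogen, with the methyl and formyl groups still on neighbouring carbons.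

How high is the saddle point between these structures? And when one speaks of the barrier of this step, which of several correct numbers is meant?

Unless something else is named, an energy here is an electronic energy at ωB97M-V/def2-TZVP on geometries from B3LYP-D3(BJ)/def2-SVP in the gas phase, and a barrier is counted from the reactant at its lowest located minimum. Counted that way, the saddle point stands at a 10.7 kcal/mol barrier in electronic energy above the reactant at its lowest located minimum at ωB97M-V/def2-TZVP//B3LYP-D3(BJ)/def2-SVP in the gas phase. The other numbers all describe this same saddle point, and each names its own kind of energy.

Zero-point energy is the next term to enter, and the step then shows an 8.8 kcal/mol barrier in electronic energy with zero-point energy above the reactant at its lowest located minimum at ωB97M-V/def2-TZVP//B3LYP-D3(BJ)/def2-SVP in the gas phase. Stated as a shift, going from electronic energy to electronic energy with zero-point energy at B3LYP-D3(BJ)/def2-SVP in the gas phase lowers the barrier, counted from the reactant at its lowest located minimum, by 1.9 kcal/mol. Enthalpy comes next, and the step carries a 9.0 kcal/mol barrier in enthalpy above the reactant at its lowest located minimum at ωB97M-V/def2-TZVP//B3LYP-D3(BJ)/def2-SVP in the gas phase. Stated as a shift, going from electronic energy to enthalpy at B3LYP-D3(BJ)/def2-SVP in the gas phase lowers the barrier, counted from the reactant at its lowest located minimum, by 1.7 kcal/mol.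

The free energy of activation is the difference in Gibbs free energy between the transition state and the reactant, the quantity that enters the rate constant of transition-state theory. For this saddle point the calculation arrives at an 8.6 kcal/mol barrier in free energy (harmonic, 1 atm) above the reactant at its lowest located minimum at ωB97M-V/def2-TZVP//B3LYP-D3(BJ)/def2-SVP in the gas phase. As a shift, going from electronic energy to free energy (harmonic, 1 atm) at B3LYP-D3(BJ)/def2-SVP in the gas phase lowers the barrier, counted from the reactant at its lowest located minimum, by 2.1 kcal/mol.

The treatment of the low modes is the next choice, and with it the step has an 8.6 kcal/mol barrier in free energy (low modes after Grimme, 1 atm) above the reactant at its lowest located minimum at ωB97M-V/def2-TZVP//B3LYP-D3(BJ)/def2-SVP in the gas phase. The standard state is the remaining choice, which gives an 8.6 kcal/mol barrier in free energy (harmonic, 1 M) above the reactant at its lowest located minimum at ωB97M-V/def2-TZVP//B3LYP-D3(BJ)/def2-SVP in the gas phase. With both choices made, the step has an 8.6 kcal/mol barrier in free energy (low modes after Grimme, 1 M) above the reactant at its lowest located minimum at ωB97M-V/def2-TZVP//B3LYP-D3(BJ)/def2-SVP in the gas phase.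

What energy separates the two ends of the path? The step has a reaction energy in electronic energy between the minima at the two ends of the path at B3LYP-D3(BJ)/def2-SVP in the gas phase that comes to -33.8 kcal/mol. The step has a reaction energy in electronic energy between the minima at the two ends of the path at ωB97M-V/def2-TZVP//B3LYP-D3(BJ)/def2-SVP in the gas phase that comes to -36.2 kcal/mol.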